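For the reaction `FC(F)(F)[C:1]#[N+:8][S-:6].CC(C)(C)[C:7]#[CH:9]>>CC(C)(C)[c:7]1[c:1](C(F)(F)F)[n:8][s:6][cH:9]1`, which bonds change at the labelled atoms, and how far does the barrier of the step shift across the settings of the calculation?

Start with the groups on the reacting atoms. In `FC(F)(F)[C:1]#[N+:8][S-:6]`, C1 carries the trifluoromethyl group, three fluorines on a single carbon, and is joined by a triple bond to N8, which in turn carries S6. N8 bears a formal positive charge and S6 a formal negative charge, so the chain of C1, N8 and S6 is a nitrile sulfide with its two ends at C1 and S6. S6 has no substituent at all. In `CC(C)(C)[C:7]#[CH:9]`, C7 carries the tert-butyl group, a central carbon with three methyl groups, and C9 carries a hydrogen; the two carbons share a triple bond, so this alkyne has one substituted end and one terminal end.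

The product `CC(C)(C)[c:7]1[cH:9][s:6][n:8][c:1]1C(F)(F)F` is a five-membered ring of three carbons, one nitrogen and one sulfur, drawn with no formal charges. Walking round it gives C7, C1, N8, S6, C9 and then C7 again. That walk fixes the connections: C1-C7 forms between the two carbons that carry substituents, and S6-C9 forms between the sulfur and the carbon that carries the hydrogen. Two new bonds therefore close the ring in the same step. The trifluoromethyl and tert-butyl groups end up on neighbouring ring carbons, and the hydrogen of C9 stands on the ring carbon next to sulfur. No hydrogen moves and no atom leaves, so the product holds every atom of the two reactants.

Each number in a solvent rests on single points at the gas-phase geometries, in electronic energy at B3LYP-D3(BJ)/def2-SVP, and is set against the gas phase; the barrier is counted from the complex of the two partners; up to 0.5 kcal/mol counts as about the same.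

The calculation gives this step a barrier of 13.2 kcal/mol in the gas phase.

For acetonitrile, the conductor-like model raises the barrier by 0.7 kcal/mol; SMD raises it by 1.2 kcal/mol.

For toluene, the conductor-like model raises the barrier by 0.4 kcal/mol; SMD raises it by 0.9 kcal/mol: the first counts as about the same as in the gas phase.

Between the two solvents in the conductor-like model the barrier differs by 0.3 kcal/mol, which counts as about the same.

Charges are IAO charges.

The labelled atoms are C1, N8 and S6 of the chain and C7 and C9 of the alkyne; at them C1-C7 and S6-C9 form, while C1-N8 and C7-C9 go from triple bonds in the reactants to double bonds in a Kekulé drawing of the ring.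

The labelled atoms bear 0.20 e more charge, whatever its sign, at the transition state than at the reactant end of the path.

Take 100 steps computed alike whose labelled atoms bear over 0.10 e more charge, signs aside, at the transition state: acetonitrile in the conductor-like model lowers the barrier in 64 of them, leaves it about the same in 20 and raises it in 16; this step is among the 16 with the higher barrier; in SMD acetonitrile raises this step's barrier.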